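Look at this case the way the forecaster had to. It was handed two structures, the bonds that change, the level of theory, the medium and the questions. It saw no energy, no length and no charge from the calculation. The reaction in front of it is `C=C[N:5]=[N+:1]=[N-:4].COC(=O)CC[C:9]#[CH:8]>>C=C[n:5]1[n:1][n:4][cH:8][c:9]1CCC(=O)OC`. As drawn, from left to right, this step is a 1,3-dipolar cycloaddition of an azide to an alkyne. Partner A is `C=C[N:5]=[N+:1]=[N-:4]`, which bears N1, N4 and N5, and partner B is `[CH:8]#[C:9]CCC(=O)OC`, which bears C8 and C9.

What can you read off the drawing? N5 carries the vinyl group, N4 is the terminal nitrogen, and N1 stands between them. On the other molecule, C8 is the terminal carbon with its hydrogen, and C9 carries the saturated chain that ends in the methyl ester. Two bonds form, N5-C9 and N4-C8, and each of them joins an end of partner A to an end of partner B. The product holds a five-membered ring with three nitrogens in a row, and the vinyl group and the chain stand on neighbouring ring atoms.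

What did the forecaster make of this? The forecaster reasoned that neither partner carried a strongly polarized pi system. It expected no help from that quarter for the barrier. It also thought that the vinyl group and the chain on adjacent ring atoms would raise the barrier. It then guessed a figure for the climb from the complex of the two partners.

Next came the geometry. The forecaster mistook N4 for the more nucleophilic end, which in an azide is the substituted nitrogen, here N5, and argued that C8 was the more open alkyne carbon. It expected N4-C8 to be the shorter forming bond at the transition state, while N5-C9 should be longer as the link between the two substituted atoms. It guessed one length for each. It expected both lengths to stay long beside the final ring bonds and both partners to be only partly bent. The forecaster concluded that the transition state would be central.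

Now turn to the calculation, and begin with the distances. How far apart do the reacting atoms stand at the saddle point? The optimised structure has N4-C8 measuring 2.11 Å at the transition state. The forecast of 2.12 Å for N4-C8 turned out 0.01 Å too long, which counts as a hit. The other new bond appears in that same structure as N5-C9 measuring 2.24 Å. The forecast of 2.30 Å for N5-C9 turned out 0.06 Å too long, which counts as a hit. And in the finished ring? There you meet N4-C8 measuring 1.36 Å at the product end of the path and N5-C9 measuring 1.37 Å.

A distance tells you where the atoms are, so what about the bonding itself? The bond orders are of Wiberg's kind, in the IAO basis and the charges are IAO charges, at B3LYP-D3(BJ)/def2-SVP. The saddle point carries a bond order of 0.25 for N5-C9 at the transition state and a bond order of 0.34 for N4-C8. Inside the two partners you find a bond order of 2.11 for N1-N4 and a bond order of 2.52 for C9-C8. How much of the way have the new bonds come? N5-C9 has covered 20% of the way to its product bond order, and N4-C8 has covered 25% of the way to its product bond order. On average the two forming bonds stand at 23% of their change in bond order. The two new bonds come with a synchronicity of 0.90 at the transition state. The blind forecast that the transition state would be central does not hold: this is an early transition state.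

How many stages are there between complex and ring? The path has a single stage. Charge crosses between the partners as well on the way to the saddle point. Partner A has taken up 0.06 e of charge at the transition state, and partner B has given up 0.06 e of charge at the transition state.

Now you need the energies. Unless something else is named, an energy here is an electronic energy at ωB97M-V/def2-TZVP on geometries from B3LYP-D3(BJ)/def2-SVP in the gas phase and a barrier is counted from the complex of the two partners. Which frontier pairing lies closer? The gap from the HOMO of partner B to the LUMO of partner A at B3LYP-D3(BJ)/def2-SVP, 6.3 eV, is smaller than the gap from the HOMO of partner A to the LUMO of partner B at B3LYP-D3(BJ)/def2-SVP, 6.7 eV. Then ask what it costs to bring the two molecules into their saddle-point shapes, and what you get back from their contact. The 20.0 kcal/mol of electronic energy to distort partner A, the 9.1 kcal/mol of electronic energy to distort partner B and the electronic interaction energy of -16.5 kcal/mol between them add up to the barrier of 12.6 kcal/mol in electronic energy above the separated molecules at B3LYP-D3(BJ)/def2-SVP in the gas phase. Which partner pays the bigger bill? The electronic distortion energy of partner B at B3LYP-D3(BJ)/def2-SVP in the gas phase, 9.1 kcal/mol, is smaller than that of partner A, 20.0 kcal/mol. Over the whole step the calculation reports a reaction energy of -67.1 kcal/mol in electronic energy between the minima at the two ends of the path at ωB97M-V/def2-TZVP//B3LYP-D3(BJ)/def2-SVP in the gas phase.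

So how high is the pass from the complex? The calculation gives a 24.6 kcal/mol barrier in electronic energy above the complex of the two partners at ωB97M-V/def2-TZVP//B3LYP-D3(BJ)/def2-SVP in the gas phase. The blind forecast of 25.5 kcal/mol for the barrier in electronic energy above the complex of the two partners at ωB97M-V/def2-TZVP//B3LYP-D3(BJ)/def2-SVP in the gas phase turned out 0.9 kcal/mol too high, which counts as a hit.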